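What has to happen for these two ketenes to join, `CC=[C:4]=[O:3].CC(C)(C)[CH:2]=[C:5]=O>>C/C=[C:4]1\[O:3][C:5](=O)[C@H:2]1C(C)(C)C`, and how high is the barrier?

Start with the bonds. Two new bonds have to be made: C2-C4 forms, and C5-O3 forms. Two existing bonds stay in place but lose one order each: C2-C5 drops to a single bond, and C4-O3 drops to a single bond.

Now find those atoms in the reactants. In `CC=[C:4]=[O:3]`, C4 is the central carbon of the ketene: it has a double bond to O3 and another to the carbon that bears the methyl group. In `CC(C)(C)[CH:2]=[C:5]=O`, C5 is the central carbon: it has a double bond to C2 and another to an unlabelled oxygen, while C2 carries the tert-butyl group and one hydrogen. Each ketene therefore spends one of its two double bonds. The methyl-bearing ketene spends its carbon-oxygen double bond, and the tert-butyl ketene spends its carbon-carbon double bond.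

Next, count the neighbours of each atom. C5 starts with C2 and its own oxygen and gains O3, so it becomes the carbonyl carbon of an ester. C4 starts with O3 and the methyl-bearing carbon and gains C2, and its one remaining double bond is the ethylidene link outside the ring. C2 starts with the tert-butyl group, its hydrogen and C5 and gains C4, so it becomes a saturated carbon, a stereocentre as drawn.

The product, `C/C=[C:4]1\[O:3][C:5](=O)[C@H:2]1C(C)(C)C`, is a four-membered lactone. Walk round its ring: O3 stands between C4 and C5, C5 is joined to C2, and C2 is joined to C4.

So how high is the pass between the two ketenes and this ring?

No structure was relaxed in a solvent: each number there rests on single points at the gas-phase geometries and is set against the gas phase; energies are electronic, at B3LYP-D3(BJ)/def2-SVP, the barrier counted from the complex of the two partners; 0.5 kcal/mol or less counts as about the same.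

For this step the calculation finds a barrier of 23.3 kcal/mol in the gas phase.

Acetonitrile lowers the barrier by 5.6 kcal/mol in the conductor-like model and lowers it by 5.7 kcal/mol in SMD.

Toluene lowers the barrier by 2.9 kcal/mol in the conductor-like model and lowers it by 2.6 kcal/mol in SMD.

Of the two solvents in the conductor-like model, acetonitrile gives the lower barrier, by 2.7 kcal/mol.

The charges are IAO charges.

The labelled atoms are C2 and C5 of the tert-butyl ketene and C4 and O3 of the methyl-bearing ketene; at them C2-C4 and C5-O3 form, while C2-C5 and C4-O3 each drop to a single bond.

Signs aside, the labelled atoms bear 0.12 e more charge at the transition state than at the reactant end of the path.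

Take 100 steps computed alike whose labelled atoms bear over 0.10 e more charge, signs aside, at the transition state: acetonitrile in the conductor-like model lowers the barrier in 64 of them, leaves it about the same in 20 and raises it in 16; this step is among the 64 with the lower barrier; in SMD acetonitrile lowers this step's barrier.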